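The question: which bonds change in the step `CC(=O)c1ccc([C:2]2=[CH:5][CH2:6][C:9](=O)[O:1][CH2:3]2)cc1>>CC(=O)c1ccc([C:2]([CH:5]=[CH2:6])=[CH2:3])cc1.O=[C:9]=[O:1]`, and how high is its barrier?

No bond has to be made between atoms that stand apart in the reactant. C6-C9 breaks and C3-O1 breaks. Four other bonds change order: C6-C5 rises to a double bond, C2-C3 rises to a double bond, O1-C9 rises to a double bond, and C5-C2 drops to a single bond.

The reactant `CC(=O)c1ccc([C:2]2=[CH:5][CH2:6][C:9](=O)[O:1][CH2:3]2)cc1` is a six-membered ring ester. Going round the ring, O1 is bonded to the carbonyl carbon C9 and to the methylene carbon C3. C3 is bonded to C2, which bears the para-acetylphenyl group and is double-bonded to C5. C5 is bonded to the methylene carbon C6, and C6 is bonded to C9.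

Written as curly arrows on the drawn structure, the change takes three electron pairs. The pair of C6-C9 moves in between C6 and C5. The pi pair between C5 and C2 moves in between C2 and C3. The pair of C3-O1 moves in between O1 and C9.

C9 keeps its carbonyl oxygen and also holds O1, so it departs with two oxygens as carbon dioxide `O=C=O`. The four carbons C3, C2, C5 and C6 stay connected as a chain, and this chain is the diene `[CH2:6]=[CH:5][C:2](=[CH2:3])c1ccc(C(C)=O)cc1`, with C3 and C6 as its two methylene ends and the para-acetylphenyl group on the inner carbon C2. No hydrogen changes its place, and the para-acetylphenyl group keeps all its bonds as drawn.

Each number in a solvent rests on single points at the gas-phase geometries, in electronic energy at B3LYP-D3(BJ)/def2-SVP, and is set against the gas phase; the barrier is counted from the minimum at the reactant end of the path; up to 0.5 kcal/mol counts as about the same.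

The calculation finds a barrier of 41.0 kcal/mol in the gas phase for this loss of carbon dioxide from the ring ester.

With the conductor-like model, acetonitrile lowers the barrier by 1.4 kcal/mol; toluene lowers it by 0.7 kcal/mol.

With SMD, acetonitrile lowers the barrier by 0.9 kcal/mol; toluene lowers it by 0.2 kcal/mol: the second counts as about the same as in the gas phase.

For each solvent the two continuum models, the conductor-like one and SMD, give barriers within 0.5 kcal/mol of each other.

Charges are IAO charges.

The labelled atoms are the ring atoms C2, C3, C5, C6, C9 and O1 of the reactant as drawn: at them C6-C9 breaks, C3-O1 breaks, C6-C5 rises to a double bond, C2-C3 rises to a double bond, O1-C9 rises to a double bond, and C5-C2 drops to a single bond.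

The labelled atoms bear about as much charge, whatever its sign, at the transition state as at the reactant end of the path.

Of every 100 steps computed alike whose labelled atoms bear about as much charge, signs aside, at the transition state, acetonitrile in the conductor-like model lowers the barrier in 51, leaves it about the same in 33 and raises it in 16: this step is one of the 51 with the lower barrier; in SMD acetonitrile lowers this step's barrier.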